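`C[C:9]1=[C:4](C2CCCC2)[CH2:3][CH:5]=[CH:8][CH2:6]1`

Which bonds are new and which are gone in the step below, and what sits at its reacting atoms? The ring methylene carbon C3 stands between C4, which bears the cyclopentyl group, and the alkene carbon C5, while the ring methylene carbon C6 stands between C9, which bears the methyl group, and the alkene carbon C8: `C[C:9]1=[C:4](C2CCCC2)[CH2:3][CH:5]=[CH:8][CH2:6]1>>C[c:9]1[c:4](C2CCCC2)[cH:3][cH:5][cH:8][cH:6]1.[H][H]`.

As drawn, from left to right, this step is a loss of dihydrogen from a cyclohexa-1,4-diene to an arene.

The left side is a single molecule, the diene, a six-membered ring whose double bonds are C4-C9 and C8-C5. The right side holds two molecules: the arene, in which C3, C5, C8 and C6 each carry one hydrogen, and dihydrogen. The new bond is H3-H6. H3-C3 breaks at one methylene carbon and C6-H6 breaks at the other. In the diene, C3 and C6 each carry two hydrogens, one of which leaves, and neither bears a carbon substituent. H3 and H6 start on different carbons, with two ring atoms between those carbons along either way round the ring. C3-C4, C3-C5, C9-C6 and C6-C8 are drawn single in the diene and gain double-bond character in the arene.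

The two levels differ in how the energy is computed, not in the structures: the geometries are those of B3LYP-D3(BJ)/def2-SVP; by reaction energy is meant the difference between the separate, relaxed molecules of the two sides; the comparison is of electronic energies in the gas phase. This step's reaction energy reads -2.1 kcal/mol at B3LYP/def2-SVP and -2.0 kcal/mol at B3LYP-D3(BJ)/def2-SVP; the shift is +0.1 kcal/mol. Over 117 counted steps of this class, the median shift is +1.3 kcal/mol, with eight of ten between +1.2 kcal/mol and +1.9 kcal/mol; among those counted, this step lies under that span. For a further step of this class, the estimate of the reaction energy at B3LYP-D3(BJ)/def2-SVP is the value at B3LYP/def2-SVP plus 1.3 kcal/mol, with a margin of 0.6 kcal/mol, as far as that span reaches from the median; what the margin covers is the shift's spread among the counted steps, not the error of either level. On this step: -2.1 kcal/mol plus 1.3 kcal/mol gives -0.8 kcal/mol; the value computed at B3LYP-D3(BJ)/def2-SVP is -2.0 kcal/mol, a gap of 1.2 kcal/mol, outside the margin.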